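Which bonds between the labelled atoms have to be made, and which have to change, in `[CH:5]#[N+:6][S-:8].C[CH:7]=[O:3]>>C[C@H:7]1[CH:5]=[N:6][S:8][O:3]1`?

The step drawn here, read from left to right, is a 1,3-dipolar cycloaddition of a nitrile sulfide to a carbonyl group. This way round is one of two ways in which these two partners could add; calculation alone does not settle which way such partners take in an experiment.

Two bonds form: C5-C7 and S8-O3. C7-O3 drops to a single bond, and C5-N6, triple as drawn on the left, is double as drawn on the right.

What do the two molecules bring to these atoms? The nitrile sulfide `[CH:5]#[N+:6][S-:8]` is a chain of three atoms: C5 bears one hydrogen, N6 has a formal positive charge and S8 has a formal negative charge. The partner `C[CH:7]=[O:3]` is acetaldehyde, whose C7 bears a methyl group and a hydrogen.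

What is drawn on the right? The product `C[C@H:7]1[CH:5]=[N:6][S:8][O:3]1` is a five-membered ring of C5, N6, S8, O3 and C7, with no formal charge, and C7 is a stereocentre.

The barriers told here are electronic energies, all at B3LYP-D3(BJ)/def2-SVP; no structure was relaxed in a solvent model: each such model acts on the gas-phase geometries as they are; a barrier is counted from the separated molecules. In the gas phase this step's barrier is 13.8 kcal/mol; in a conductor-like polarizable continuum model of toluene it is 15.6 kcal/mol; that makes a shift of +1.8 kcal/mol. Across the 52 steps counted in this class, the barrier shifts by a median of +1.9 kcal/mol, in eight of ten steps by +1.2 kcal/mol to +2.7 kcal/mol; this step is not one of the counted; it lies within that span; such counts kept out most steps for which a remark of their own is given, as one is above. Turning to a further step of this class, add 1.9 kcal/mol to its barrier in the gas phase to estimate the one in the conductor-like model of toluene; the margin that goes with the estimate is 0.8 kcal/mol (so far does the span reach from its median); that margin is on the change of medium alone. Worked through for this step, 13.8 kcal/mol plus 1.9 kcal/mol equals 15.7 kcal/mol; computed in the conductor-like model of toluene, the barrier is 15.6 kcal/mol, and that leaves 0.1 kcal/mol, inside the margin; with nothing added the gap would be 1.8 kcal/mol.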